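How high is the barrier for `COC(OC)C1(C)C[C:6](=[O+:9][O-:2])C1>>COC(OC)C1(C)C[C:6]2(C1)[O:9][O:2]2`, and how much does that number differ from one level of theory to the next?

Start with the bonds. C6-O2 forms, and C6-O9 drops to a single bond. In the reactant, C6 is double-bonded to O9, O9 carries the positive charge and O2, the terminal oxygen, carries the negative charge. The reactant has a four-membered carbon ring. Its carbon across from C6 bears a methyl group and a dimethoxymethyl group, and these two groups stay as drawn on both sides. The product holds a three-membered ring with two oxygens in it, and that ring shares one carbon with the four-membered ring.

The step drawn here, read from left to right, is a closure of a carbonyl oxide to a dioxirane.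

The saddle point and the minima on both sides were optimised at B3LYP-D3(BJ)/def2-SVP. Every other level in this answer is a single point on those geometries. So there are three questions for us. How high is the barrier at the geometry's own level? What does each single point give for the barrier and the reaction energy? How far does each barrier shift against the geometry's own level?

One convention comes before any energy: unless something else is named, an energy here is an electronic energy at B3LYP-D3(BJ)/def2-SVP in the gas phase and a barrier is counted from the reactant at its lowest located minimum.

For the climb to the saddle point, the calculation gives a barrier that comes to 20.7 kcal/mol in electronic energy above the reactant at its lowest located minimum at B3LYP-D3(BJ)/def2-SVP in the gas phase. From reactant to product, the step has a reaction energy that comes to -21.7 kcal/mol in electronic energy between the reactant and the product, each at its lowest located minimum at B3LYP-D3(BJ)/def2-SVP in the gas phase.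

Now take the single points one functional at a time. M06-2X/def2-TZVP comes first, with a barrier that comes to 20.7 kcal/mol in electronic energy above the reactant at its lowest located minimum at M06-2X/def2-TZVP//B3LYP-D3(BJ)/def2-SVP in the gas phase. For the whole step, it has a reaction energy that comes to -26.4 kcal/mol in electronic energy between the reactant and the product, each at its lowest located minimum at M06-2X/def2-TZVP//B3LYP-D3(BJ)/def2-SVP in the gas phase. Here is its shift: in electronic energy in the gas phase, the change from B3LYP-D3(BJ)/def2-SVP to M06-2X/def2-TZVP//B3LYP-D3(BJ)/def2-SVP moves the barrier, counted from the reactant at its lowest located minimum, by 0.0 kcal/mol: the two values count as about the same.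

Next stands ωB97M-V/def2-TZVP, which has a barrier that comes to 18.4 kcal/mol in electronic energy above the reactant at its lowest located minimum at ωB97M-V/def2-TZVP//B3LYP-D3(BJ)/def2-SVP in the gas phase. Its figure for the whole step is a reaction energy that comes to -25.3 kcal/mol in electronic energy between the reactant and the product, each at its lowest located minimum at ωB97M-V/def2-TZVP//B3LYP-D3(BJ)/def2-SVP in the gas phase. The shift is a separate matter, so let us state it plainly: in electronic energy in the gas phase, the change from B3LYP-D3(BJ)/def2-SVP to ωB97M-V/def2-TZVP//B3LYP-D3(BJ)/def2-SVP lowers the barrier, counted from the reactant at its lowest located minimum, by 2.3 kcal/mol.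

The last single point is ωB97X-D/6-311+G(d,p), with a barrier that comes to 21.0 kcal/mol in electronic energy above the reactant at its lowest located minimum at ωB97X-D/6-311+G(d,p)//B3LYP-D3(BJ)/def2-SVP in the gas phase. For reactant to product, it has a reaction energy that comes to -22.3 kcal/mol in electronic energy between the reactant and the product, each at its lowest located minimum at ωB97X-D/6-311+G(d,p)//B3LYP-D3(BJ)/def2-SVP in the gas phase. That leaves one shift to state: in electronic energy in the gas phase, the change from B3LYP-D3(BJ)/def2-SVP to ωB97X-D/6-311+G(d,p)//B3LYP-D3(BJ)/def2-SVP moves the barrier, counted from the reactant at its lowest located minimum, by 0.3 kcal/mol: the two values count as about the same.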